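How high is the barrier for `COC(=O)[C:2]1=[C:1](F)[CH2:4][O:8][C:3](=O)[CH2:6]1>>COC(=O)[C:2]([C:1](F)=[CH2:4])=[CH2:6].O=[C:3]=[O:8]`, and what does its transition state look like?

The forecaster thought that carbon dioxide was a very poor partner for a diene and that a ring holding it would be reluctant to let it go. Let us keep that thought in mind and read the drawing slowly.

The reactant is a six-membered ring. Going round it, we meet C2, C1, C4, O8, C3 and C6. C1 carries the fluorine and C2 carries the ester group, and a double bond joins these two atoms. C4 and C6 are methylene carbons, O8 is the ring oxygen, and C3 is the carbonyl carbon between O8 and C6. As drawn, two bonds break, C4-O8 and C6-C3. C6-C2 and C1-C4 rise to a double bond, C2-C1 drops to a single bond, and O8-C3 rises to a double bond in the small molecule that leaves. The step drawn here, read from left to right, is a retro-hetero-Diels-Alder loss of carbon dioxide from a 3,6-dihydro-2-pyranone to a diene.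

With that drawing in front of us, we can follow the forecaster further. It reasoned that the ester group on C2 would conjugate with the new double bond to C6 and so ease the step. It reasoned that the fluorine on C1 would support the new double bond to C4 by lone-pair donation. The forecaster judged that the reluctance of the ring would set the barrier and that these two features would lower it somewhat. It guessed one figure for that barrier. The forecaster expected both breaking bonds to stretch well beyond their reactant values with neither one yet severed. It guessed one length for C6-C3 and one for C4-O8. The forecaster pictured both bonds as partly broken and the diene as only partly developed, and it concluded that the transition state would stand central between reactant and product.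

Now we can turn to the calculation, one question at a time. Energies come first. Energies are given in electronic energy at ωB97M-V/def2-TZVP//B3LYP-D3(BJ)/def2-SVP in the gas phase, unless something else is named, and a barrier is counted from the reactant at its lowest located minimum. The overall step comes with a -0.3 kcal/mol reaction energy in electronic energy between the separate, relaxed molecules of the two sides at ωB97M-V/def2-TZVP//B3LYP-D3(BJ)/def2-SVP in the gas phase. The climb itself amounts to a 52.9 kcal/mol barrier in electronic energy above the reactant at its lowest located minimum at ωB97M-V/def2-TZVP//B3LYP-D3(BJ)/def2-SVP in the gas phase. The blind forecast of 40.0 kcal/mol for the barrier in electronic energy above the reactant at its lowest located minimum at ωB97M-V/def2-TZVP//B3LYP-D3(BJ)/def2-SVP in the gas phase came out 12.9 kcal/mol too low.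

Next come the two bonds that break, taken in turn. The optimised structures have C6-C3 at 1.52 Å at the reactant end of the path and C6-C3 at 1.77 Å at the transition state. The forecast of 2.12 Å for C6-C3 came out 0.35 Å too long. For the carbon-oxygen bond, the path shows C4-O8 at 1.42 Å at the reactant end of the path and C4-O8 at 2.16 Å at the transition state. The forecast of 2.20 Å for C4-O8 came out 0.04 Å too long, which counts as a hit.

We need one further measure for the next question. By bond order is meant the Wiberg bond order in the IAO basis, by charge the IAO charge, at B3LYP-D3(BJ)/def2-SVP. So how far have the bonds come at the saddle point? The bond order of C6-C3 at the transition state, 0.61, is larger than that of C4-O8, 0.30. Among the bonds that end up double stand a bond order of 1.27 for C6-C2 at the transition state, a bond order of 1.44 for C1-C4 and a bond order of 1.50 for O8-C3. The bond that ends up single shows a bond order of 1.34 for C2-C1. The atoms of the carbon-oxygen bond start with -0.07 e on C4 at the reactant end of the path and -0.33 e on O8. They arrive with -0.14 e on C4 at the transition state and -0.41 e on O8.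

Now put the bond orders on a common scale. C6-C3 stands at 37% of its change in bond order, and C4-O8 stands at 68% of its change in bond order. On average the two breaking bonds stand at 53% of their change in bond order. The calculation adds a synchronicity of 0.71 at the transition state. Along the path C4-O8 changes before C6-C3. The path has a single stage. As to the overall look of the saddle point, the blind forecast that the transition state would be central holds: this is a central transition state.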